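The bromo member: `O=[C:2]=[CH:6]Br.c1csc([CH:8]=[O:9])c1>>O=[C:2]1[C@@H:6](Br)[C@@H:8](c2cccs2)[O:9]1`. The methyl member: `C[CH:6]=[C:2]=O.c1csc([CH:8]=[O:9])c1>>C[C@@H:6]1[C:2](=O)[O:9][C@@H:8]1c1cccs1`.

One class holds both reactions shown: taken from left to right as drawn, either one is a [2+2] cycloaddition of a ketene with a carbonyl compound to a beta-lactone.

Same in both: the aldehyde partner, a thiophene ring bearing the aldehyde carbon C8 with its double bond to O9, and the ketene unit, where C2 carries the ketene oxygen and is double-bonded to C6. Each left-hand side is these two separate molecules. Each right-hand side is one molecule built around a four-membered ring. That ring runs C2, C6, C8, O9 and back to C2. C2 ends as the carbonyl carbon of the ring, O9 as the ring oxygen. Two bonds form, for both members alike: C6-C8 and C2-O9. Neither stands on the left-hand side. No pair of atoms comes apart, but C6-C2 drops to a single bond and C8-O9 drops to a single bond. Now the one change between the members: the group on C6. The bromo member has a bromine atom there, the methyl member a methyl group. On the left-hand side that group sits on the ketene end C6, directly on an atom whose bonds change. On the right-hand side it sits on the ring carbon C6, again on such an atom, one bond from C8 and from C2.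

The reaction energies compared come from the single level B3LYP-D3(BJ)/def2-SVP, for the gas phase; for both members the reaction energy is taken between the separate, relaxed molecules of the two sides, right-hand side less left-hand side; lower means further towards the negative; at 1.0 kcal/mol or less apart, two reaction energies are too close to call; the four numbers rest on the structures optimised at B3LYP-D3(BJ)/def2-SVP, on which the harmonic frequencies are computed at the same level; each free energy is that of ideal gases at 1 atm and 298.15 K; two molecules end as one in both reactions: translation and rotation are given up for vibration, a loss of entropy that the free energy counts and the electronic energy does not.

Taken in electronic energy, the reaction energy is -29.2 kcal/mol in the bromo member's case and -28.3 kcal/mol in the methyl member's; with a difference of 0.9 kcal/mol no lower member is named.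

The bromo member's reaction energy in free energy amounts to -12.3 kcal/mol, the methyl member's to -10.9 kcal/mol: a difference of 1.4 kcal/mol, and the bromo member lies lower.

On paper, the methyl member's reaction forwards and the bromo member's backwards add up to an exchange, whose energy is the methyl member's reaction energy less the bromo member's.

The bromo member's reaction energy shifts by +16.9 kcal/mol between electronic energy and free energy; the methyl member's shifts by +17.4 kcal/mol; the difference between the two changes by 0.5 kcal/mol, from +0.9 kcal/mol to +1.4 kcal/mol.

The count for this class covers 461 pairs built from 357 reactions: by size, reaction energies shift by 18.1 kcal/mol in the median and differences change by 0.3 kcal/mol; eight in ten differences change by no more than 0.7 kcal/mol; for the 393 pairs that can be ranked in electronic energy, the ranking in free energy is the same in 378, reversed in none and too close to call in 15; this pair was itself counted.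

For a pair of the class that was not counted, the difference in electronic energy is kept as the estimate in free energy, with 0.7 kcal/mol either way covering eight cases out of ten; of the 393 ranked pairs the ranking survives in 378; for a single reaction energy the median shift is 18.1 kcal/mol, two times the difference's 0.3 kcal/mol or more; the 0.7 kcal/mol reflects how the differences scatter, not how accurate the harmonic treatment is.

Held against that rule, this pair's difference changes by 0.5 kcal/mol, within the rule's 0.7 kcal/mol; in electronic energy no lower member can be named, while in free energy the bromo member lies lower.

How often such an estimate holds was counted on some computed cases of the class; for further cases it may hold less often.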